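Which bonds have to be made and broken to get across `[H]/N=[C:6](\C)[CH:2](C)[C-:8]=[NH2+:9]>>[H]/N=[C:6](C)/[C:8]([NH2:9])=[CH:2]/C`?

The bond C8-C6 has to be made, and the bond C6-C2 has to be broken. A carbon-carbon bond forms, a carbon-carbon bond breaks, a carbon-carbon single bond becomes a double bond and a carbon-nitrogen double bond becomes a single bond: this step and the other members of its class, steps that start from one molecule, taken from a public data set and computed anew, share this pattern of bonds. The sorting looks at the changing bonds and at which of them share an atom, at nothing beyond in the molecule; the members hold up to 10 non-hydrogen atoms.

Start with the reactant, an open-chain molecule in which C6, C2 and C8 stand in a row and N9 is attached at C8. C6 is an imine carbon: it carries a double bond to a nitrogen bearing one hydrogen, a methyl group, and its single bond to C2. C2 is the middle atom of the row, with one hydrogen and a methyl group, and it is singly bonded to C8 as well. C8 has two neighbours, C2 and N9, and bears a formal negative charge. N9 bears two hydrogens and a formal positive charge, and it is doubly bonded to C8. In the same step, C8-N9 drops to a single bond and C8-C2 rises to a double bond. The product is neutral, with both formal charges gone. Its C8 now bears three groups: the imine carbon C6, an amino group at N9, and the double bond to C2. C2 is now an alkene carbon bearing one hydrogen and a methyl group.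

Both barriers are electronic energies in the gas phase, counted from the minimum at the reactant end of the path, on geometries from B3LYP-D3(BJ)/def2-SVP. From B3LYP-D3(BJ)/def2-SVP to ωB97M-V/def2-TZVP this step's barrier goes from 28.1 kcal/mol to 31.4 kcal/mol: by +3.3 kcal/mol. Its class, 137 steps computed alike, has a median of +3.5 kcal/mol for that change, with eight of ten from +1.8 kcal/mol to +5.4 kcal/mol: this step lies inside that span. What carries over to a next step computed alike is the barrier at B3LYP-D3(BJ)/def2-SVP plus the class's median, with an allowance of 1.9 kcal/mol, as an estimate of the barrier at ωB97M-V/def2-TZVP: eight of ten or more of the counted steps lay inside. For this step the sum of 28.1 kcal/mol and the median is 31.6 kcal/mol; the barrier at ωB97M-V/def2-TZVP is 31.4 kcal/mol, 0.2 kcal/mol away, within the allowance; without the median the distance is 3.3 kcal/mol. This step is itself among the 137 steps counted.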